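In `C=[CH:7]/[C:4](N)=[CH:6]\O>>C=[C:7]1[CH:6](O)[CH:4]1N`, C4-H7 and C6-C7 have to be made and C7-H7 has to be broken. This step is classed by the bonds that change in it: a carbon-carbon bond forms, a carbon-hydrogen bond forms, a carbon-hydrogen bond breaks and a carbon-carbon double bond becomes a single bond; the other members are steps that start from one molecule, taken from a public data set and computed anew, that share this pattern. For the class it counts which bonds change and which of them share an atom, nothing else in the molecule; no member has more than 9 non-hydrogen atoms.

What does the reactant look like? It is an open chain of four carbons, a diene with a terminal methylene group double-bonded to C7. C7 carries H7 and is joined by a single bond to C4, and C4 is double-bonded to C6. An amino group sits on C4; C6 carries a hydroxyl group and one hydrogen.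

Which change belongs to which atom? C7-H7 breaks, and the former H7 is bound to C4 in the new bond C4-H7. C4-C6 drops to a single bond. C6-C7 forms between two atoms that are both bound to C4 in the reactant.

What is new in the product? It has a three-membered carbon ring of C4, C6 and C7. In that ring C4 bears the amino group and the former H7, C6 bears the hydroxyl group and one hydrogen, and C7 bears the methylene group through a double bond outside the ring.

Which atoms make up the ring at the saddle point? C4, C6, C7 and H7 form a ring of four atoms there.

One level throughout, B3LYP-D3(BJ)/def2-SVP, gas phase, geometries and harmonic frequencies included; in this class one molecule passes through the saddle point; each barrier is taken from the minimum at the reactant end of the path. Zero-point energy is what a molecule's vibrations keep at absolute zero; a barrier takes in its change from starting point to saddle point. A correction of -4.1 kcal/mol leads from this step's barrier of 92.9 kcal/mol in electronic energy to 88.8 kcal/mol with zero-point energy. Four in five of 53 counted steps of the class show a correction from -4.1 kcal/mol to -2.7 kcal/mol, median -3.5 kcal/mol; this step's correction lies at the lower end of that range. For a further step of the class: its electronic barrier less 3.5 kcal/mol, margin 0.8 kcal/mol: enough in at least four of five counted steps. On this step the rule predicts 89.4 kcal/mol, the calculation finds 88.8 kcal/mol, 0.6 kcal/mol away, inside the margin.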